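As drawn, `CC(=O)[N-:9]/[N+:4](C)=[N:5]/C.C=CC[CH:1]=[CH2:2]>>C=CC[C@@H:1]1[N:9](C(C)=O)[N:4](C)[N:5](C)[CH2:2]1` has an acetyl group on N9 and methyl groups on N4 and N5, with an allyl chain on C1 and two hydrogens on C2. N9 carries the formal negative charge and N4 the formal positive charge. The step drawn here, read from left to right, is a 1,3-dipolar cycloaddition of an azimine to an alkene. Partner A is `C/[N:5]=[N+:4](\C)[N-:9]C(C)=O`, which bears N4, N5 and N9, and partner B is `C=CC[CH:1]=[CH2:2]`, which bears C1 and C2.

Two bonds form, N5-C2 and N9-C1. C2-C1 drops to a single bond, and N5-N4 drops to a single bond. The drawn product holds a five-membered ring of three nitrogens and two carbons.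

What might one anticipate from these structures alone? The forecaster reasoned that the terminal carbon C2 should be the less encumbered end and carry the larger coefficient in the alkene frontier orbital. N5-C2 should therefore be the further advanced bond at the transition state. The acetyl group on N9 and the allyl chain on C1 should make N9-C1 trail. The forecaster expected N9-C1 to be noticeably longer than N5-C2 at that point. For the height of the barrier, the forecaster reasoned that azimines should be fairly reactive dipoles. It also reasoned that the unactivated alkene and the price of bringing two molecules together should push the barrier up.

The transition state in question is the endo one. The optimised saddle point carries a single imaginary frequency of 350i cm-1. Its two forming bonds come to 2.07 Å for N5-C2 and 2.19 Å for N9-C1 at the transition state. The forecast of 2.15 Å for N5-C2 is 0.08 Å longer than the calculated value and counts as a hit. The forecast of 2.35 Å for N9-C1 is 0.16 Å longer than the calculated value. The finished ring, for comparison, has N5-C2 measuring 1.45 Å at the product end of the path and N9-C1 measuring 1.48 Å.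

How far has each bond come at the saddle point? By bond order is meant the Wiberg bond order in the IAO basis, by charge the IAO charge, at B3LYP-D3(BJ)/def2-SVP. The forming bonds appear there as N5-C2 with a bond order of 0.42 at the transition state and N9-C1 with a bond order of 0.33. Alongside them stand N5-N4 with a bond order of 1.32 and C2-C1 with a bond order of 1.49. In terms of progress, N5-C2 has made 42% of its change in bond order, and N9-C1 has made 35% of its change in bond order. The blind forecast that N5-C2 would be further along than N9-C1 at the transition state has the numbers leaning in its favour: they put N5-C2 ahead, though not by enough on every measure for a firm call. Along the path as a whole, the saddle point is early, and the path has a single stage.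

Which partner gives electrons? Partner B has given up 0.04 e of charge at the transition state, and partner A has taken up 0.04 e of charge at the transition state.

The energies remain, and they call for a stated convention. The level is ωB97M-V/def2-TZVP//B3LYP-D3(BJ)/def2-SVP in the gas phase and the energies are given in free energy (harmonic, 1 M), unless something else is named; a barrier is counted from the separated molecules. What does it cost to bend each partner into shape? The electronic distortion energy of partner B at B3LYP-D3(BJ)/def2-SVP in the gas phase, 8.9 kcal/mol, is smaller than that of partner A, 11.7 kcal/mol. Set against this price is an electronic interaction energy of -14.6 kcal/mol between the two distorted partners at the transition state at B3LYP-D3(BJ)/def2-SVP in the gas phase.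

How high, then, is the step? The calculation arrives at a barrier in free energy (harmonic, 1 M) above the separated molecules at ωB97M-V/def2-TZVP//B3LYP-D3(BJ)/def2-SVP in the gas phase that comes to 25.3 kcal/mol. The blind forecast of 22.0 kcal/mol for the barrier in free energy (harmonic, 1 M) above the separated molecules at ωB97M-V/def2-TZVP//B3LYP-D3(BJ)/def2-SVP in the gas phase lies 3.3 kcal/mol under the calculated value. Where the step ends is the remaining question, and the ring product stands at a reaction energy of -35.8 kcal/mol in free energy (harmonic, 1 M) between the separate, relaxed molecules of the two sides at ωB97M-V/def2-TZVP//B3LYP-D3(BJ)/def2-SVP in the gas phase.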